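Notes to self on what "the barrier" means, using the step `CC(C)(C)/[CH:8]=[CH:6]/[CH2:5][O:4][C:9](C)=[CH2:7]>>CC(C)(C)[C@@H:8]([CH2:7][C:9](C)=[O:4])[CH:6]=[CH2:5]`.

Start with what the drawing shows. C8 carries the tert-butyl group and is double-bonded to C6. C6 is joined to the methylene C5, and C5 hangs on the ether oxygen O4. O4 is bonded to C9, which bears a methyl group and a double bond to the terminal methylene C7. Going to `[CH2:5]=[CH:6][C@H:8]([CH2:7][C:9](C)=[O:4])C(C)(C)C`, C7-C8 forms and O4-C5 breaks. Alongside these, C9-O4 rises to a double bond, C5-C6 rises to a double bond, C7-C9 drops to a single bond and C6-C8 drops to a single bond. The reacting atoms form a ring of six atoms at the transition state, in a chair shape. C8 ends up as a stereocentre next to the tert-butyl group.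

Open questions for one saddle point: how high is the climb, and how does the quoted number depend on the kind of energy and on the level?

Convention before anything else: energies are given in electronic energy at ωB97M-V/def2-TZVP//B3LYP-D3(BJ)/def2-SVP in the gas phase, unless something else is named, and a barrier is counted from the reactant at its lowest located minimum. In that convention the calculation finds a 33.5 kcal/mol barrier in electronic energy above the reactant at its lowest located minimum at ωB97M-V/def2-TZVP//B3LYP-D3(BJ)/def2-SVP in the gas phase.

Now the kinds of energy, one at a time. With the vibrational ground level included, the step has a 32.2 kcal/mol barrier in electronic energy with zero-point energy above the reactant at its lowest located minimum at ωB97M-V/def2-TZVP//B3LYP-D3(BJ)/def2-SVP in the gas phase. The enthalpy of activation is the difference in enthalpy between the saddle point and the reactant, that is, electronic energy plus zero-point and thermal contributions. Here it comes out as a 31.8 kcal/mol barrier in enthalpy above the reactant at its lowest located minimum at ωB97M-V/def2-TZVP//B3LYP-D3(BJ)/def2-SVP in the gas phase. As for the correction itself, going from electronic energy to enthalpy at B3LYP-D3(BJ)/def2-SVP in the gas phase lowers the barrier, counted from the reactant at its lowest located minimum, by 1.8 kcal/mol. Next in line is a 33.7 kcal/mol barrier in free energy (harmonic, 1 atm) above the reactant at its lowest located minimum at ωB97M-V/def2-TZVP//B3LYP-D3(BJ)/def2-SVP in the gas phase. Does the standard state matter for a step with a single reactant molecule? At the other standard state I get a 33.7 kcal/mol barrier in free energy (harmonic, 1 M) above the reactant at its lowest located minimum at ωB97M-V/def2-TZVP//B3LYP-D3(BJ)/def2-SVP in the gas phase. Treating the low modes differently yields a 33.1 kcal/mol barrier in free energy (low modes after Grimme, 1 atm) above the reactant at its lowest located minimum at ωB97M-V/def2-TZVP//B3LYP-D3(BJ)/def2-SVP in the gas phase.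

Then the level, geometries untouched: with the saddle point and the minima on both sides kept as optimised at B3LYP-D3(BJ)/def2-SVP, the barrier in electronic energy above the reactant at its lowest located minimum in the gas phase comes to 27.8 kcal/mol at B3LYP-D3(BJ)/def2-SVP, 34.6 kcal/mol at M06-2X/def2-TZVP, 34.4 kcal/mol at ωB97X-D/def2-SVP and 33.5 kcal/mol at ωB97M-V/def2-TZVP. Against the geometry's own level, going from B3LYP-D3(BJ)/def2-SVP to M06-2X/def2-TZVP//B3LYP-D3(BJ)/def2-SVP, in electronic energy in the gas phase, raises the barrier, counted from the reactant at its lowest located minimum, by 6.8 kcal/mol. Likewise, going from B3LYP-D3(BJ)/def2-SVP to ωB97X-D/def2-SVP//B3LYP-D3(BJ)/def2-SVP, in electronic energy in the gas phase, raises the barrier, counted from the reactant at its lowest located minimum, by 6.6 kcal/mol.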